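`C[N-:2][N+:3]#[C:5]C(F)(F)F.O=C[CH:7]=[CH2:4]>>C[N:2]1[N:3]=[C:5](C(F)(F)F)[CH2:4][C@@H:7]1C=O`

`C[N-:2][N+:3]#[C:5]C(F)(F)F.C[CH:7]=[CH2:4]>>C[N:2]1[N:3]=[C:5](C(F)(F)F)[CH2:4][C@@H:7]1C`

Each of the two reactions drawn here, read from left to right, is a 1,3-dipolar cycloaddition of a nitrile imine to an alkene.

Both reactions start from the same nitrile imine, `C[N-:2][N+:3]#[C:5]C(F)(F)F`. In it, N2 carries a methyl group and the formal negative charge, N3 carries the formal positive charge, and C5, joined to N3 by a triple bond as drawn, carries a trifluoromethyl group. Both also engage an alkene through the same two carbons, the methylene end C4 and the substituted carbon C7. In both reactions two bonds form: C5-C4 and N2-C7. These join the two molecules at the two ends of the chain N2, N3, C5. C4-C7 drops to a single bond, C5-N3 is drawn double in the products, and the formal charges on N2 and N3 are gone. No bond breaks as drawn.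

The one change lies in the alkene. The formyl member uses acrolein, `[CH2:4]=[CH:7]C=O`, and the methyl member uses propene, `[CH2:4]=[CH:7]C`. The varied group stands directly on C7, an atom at which a new bond forms, and its own bonds stay as drawn. Each product has a five-membered ring of N2, N3, C5, C4 and C7, with the varied group outside the ring on C7: `CN1N=C(C(F)(F)F)C[C@@H]1C=O` for the formyl member and `C[C@H]1CC(C(F)(F)F)=NN1C` for the methyl member.

No structure is optimised anew for either level: the geometries are those of B3LYP-D3(BJ)/def2-SVP; both members' barriers are counted from the separated molecules; at 1.0 kcal/mol or less a gap counts as too close to call; all barriers here are electronic energies in the gas phase.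

The formyl member's barrier stands at 3.5 kcal/mol and the methyl member's at 7.9 kcal/mol at M06-2X/def2-TZVP: the two lie 4.4 kcal/mol apart, and the formyl member has the lower barrier.

At ωB97M-V/def2-TZVP the calculation gives 2.6 kcal/mol for the formyl member and 6.5 kcal/mol for the methyl member: the two lie 3.9 kcal/mol apart, and the formyl member has the lower barrier.

Between M06-2X/def2-TZVP and ωB97M-V/def2-TZVP the two barriers move by -0.9 kcal/mol (the formyl member) and -1.4 kcal/mol (the methyl member); the methyl member's barrier less the formyl member's makes a gap of +4.4 kcal/mol before the change and of +3.9 kcal/mol after, a move of 0.5 kcal/mol.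

Across 115 counted pairs of 134 reactions in this class, barriers move by 1.4 kcal/mol in the median, gaps by 0.2 kcal/mol, each taken without its sign; in eight of ten pairs the gap moves by 0.4 kcal/mol at most; where the gap is called at M06-2X/def2-TZVP, in 83 pairs, the order holds at ωB97M-V/def2-TZVP in 81, turns in none and is too close to call in 2; the count holds this pair too.

Turning to a further pair of the class, what the gap is at M06-2X/def2-TZVP serves as the estimate at ωB97M-V/def2-TZVP, and 0.4 kcal/mol is what eight of ten keep within; a barrier by itself moves by 1.4 kcal/mol in the median, at least twice as far as a gap (0.2 kcal/mol); the 0.4 kcal/mol comes from the spread of the gaps' moves and holds nothing of the error of either level.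

With 0.5 kcal/mol, the move of this pair's gap lies beyond the 0.4 kcal/mol that eight of ten keep; the order of the two holds, with the formyl member the lower at M06-2X/def2-TZVP as at ωB97M-V/def2-TZVP.

How often such an estimate holds was counted on some computed cases of the class; for further cases it may hold less often.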